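What barrier does `[CH2:4]=[CH2:5].C[CH:6](O)[CH:7](N)O>>[CH3:5][CH3:4].C/[C:6](O)=[C:7](/N)O` have in two kinds of calculation, and what do I allow for on a next step of its class?

Let us take this slowly and start with the bonds. C5-H7 and C4-H6 have to be made, and C7-H7 and C6-H6 have to be broken. A class means here the same pattern of bonds that form, break or change their order, between the same elements; its members are steps of two public data sets, computed anew.

Now look at the two molecules in turn. `[CH2:4]=[CH2:5]` is ethene: two methylene carbons, C4 and C5, joined by a double bond, with two hydrogens on each carbon and no other group. `C[CH:6](O)[CH:7](N)O` is a chain of three carbons. Its end carbon is a methyl group attached to C6. C6 also carries a hydroxyl group and the hydrogen H6, and it is bonded to C7. C7 carries an amino group, a second hydroxyl group and the hydrogen H7. The two hydrogens that leave therefore stand on neighbouring carbons, and each of those carbons bears oxygen; C7 bears nitrogen as well. No atom in either molecule carries a formal charge.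

In this one step, H7 passes from C7 to C5 and H6 passes from C6 to C4. At the saddle point the reacting atoms form a ring of six atoms: C7, H7, C5, C4, H6 and C6. C5-C4 drops to a single bond, and C7-C6 rises to a double bond.

Two molecules come out. `[CH3:5][CH3:4]` is ethane, with three hydrogens now on each of C4 and C5. `C/[C:6](O)=[C:7](/N)O` has the new double bond between C6 and C7; C6 bears the methyl and hydroxyl groups, C7 the amino and hydroxyl groups, and neither carbon keeps a hydrogen. As drawn, the methyl and amino groups stand trans across that double bond.

Electronic energies in the gas phase, barriers from the separated molecules; both levels on geometries from B3LYP-D3(BJ)/def2-SVP. This step's barrier reads 53.3 kcal/mol at M06-2X/def2-TZVP and 53.1 kcal/mol at ωB97M-V/def2-TZVP, a move by -0.2 kcal/mol. Among the 71 steps of its class computed alike the median move is +0.4 kcal/mol; between -0.2 kcal/mol and +1.1 kcal/mol lie eight of ten: this step lies at the lower edge of that span. A small median move, +0.4 kcal/mol: what counts on a next step of this class computed alike is the allowance, 0.7 kcal/mol around the barrier at M06-2X/def2-TZVP with the median added: it held in eight of ten or more of these steps. On this step itself 53.3 kcal/mol with the median added gives 53.7 kcal/mol, 0.6 kcal/mol from the 53.1 kcal/mol at ωB97M-V/def2-TZVP: within that allowance; with nothing added the two barriers lie 0.2 kcal/mol apart; this step is itself among the 71 steps counted.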